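`NC(N)[N:6]=[C:8]=O.C[CH3:1]`

What happens to the atoms when ethane meets this isocyanate, and how high is the barrier of the step?

Take the ring of four atoms in which the bonds change at the saddle point, C1, H1, N6 and C8, and find them in the reaction as drawn: `NC(N)[N:6]=[C:8]=O.C[CH3:1]>>C[CH2:1][C:8](=O)[NH:6]C(N)N`. In this step, as in every member of its class, a carbon-carbon bond forms, a hydrogen-nitrogen bond forms, a carbon-hydrogen bond breaks and a carbon-nitrogen double bond becomes a single bond; the members are steps that start from two molecules, all from a public data set and recomputed here. The sorting looks at the changing bonds and at which of them share an atom, at nothing beyond in the molecules; the members hold up to 10 non-hydrogen atoms.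

One molecule is an isocyanate, with N6 doubly bonded to C8 and C8 doubly bonded to oxygen. C8 has these two neighbours and no hydrogen. N6 also has no hydrogen: its other neighbour is a carbon that bears two amino groups and one hydrogen. The partner is ethane, in which C1 bears a methyl group and three hydrogens, one of them H1.

C1-H1 breaks, and H1 ends on N6, where the new bond N6-H1 forms. The new bond C1-C8 joins the two molecules, and N6-C8 drops to a single bond. The product is an amide. C8 now bears the oxygen, N6 and C1; N6 bears C8, the former H1 and the carbon with the two amino groups; C1 bears the methyl group, two hydrogens and C8.

The two barriers told here count from the separated molecules; in this class two molecules meet at the saddle point; all at B3LYP-D3(BJ)/def2-SVP, geometries and harmonic frequencies too, as ideal gases at 298.15 K and 1 atm each. Three terms lead from the electronic barrier to the free energy of activation: zero-point energy, thermal enthalpy, and minus the temperature times the entropy, each as a change. This step has an electronic barrier of 66.9 kcal/mol; in free energy it stands at 75.0 kcal/mol: a correction of +8.1 kcal/mol. Two molecules become one unit at the saddle point, so free motion turns into vibration: the entropy term alone comes to +11.1 kcal/mol. 75 steps of the class are counted: their median correction is +9.0 kcal/mol, and four of five run from +7.4 kcal/mol to +11.2 kcal/mol; this step's correction lies inside that range. With 9.0 kcal/mol added, the electronic barrier met the barrier in free energy within 2.2 kcal/mol in at least four of five counted steps; the same serves for a further step of the class. This step's own sum, 75.9 kcal/mol, misses the computed 75.0 kcal/mol by 0.9 kcal/mol: inside the margin.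

How often such an estimate holds was counted on some computed cases of the class; for further cases it may hold less often.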